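`C[C:1](C#N)([CH3:4])[CH2:8][OH:5]`

The bonds that have to be made and broken, H4-H5, C4-H4, C1-C8 and O5-H5, all belong to one step: `C[C:1](C#N)([CH3:4])[CH2:8][OH:5]>>C[C:1](C#N)=[CH2:4].[O:5]=[CH2:8].[H][H]`. Sorted by what happens to the bonds, this step stands with steps that start from one molecule, from two public data sets, recomputed alike, in which likewise a hydrogen-hydrogen bond forms, a carbon-carbon bond breaks, a carbon-hydrogen bond breaks, a hydrogen-oxygen bond breaks, a carbon-carbon single bond becomes a double bond and a carbon-oxygen single bond becomes a double bond. Membership goes by the changing bonds and by which of them share an atom, not by what else the molecule bears; the largest member has 8 non-hydrogen atoms. The reactant `C[C:1]([CH3:4])(C#N)[CH2:8][OH:5]` is a primary alcohol. Its carbon C8 bears two hydrogens and the hydroxyl group, which consists of O5 and H5. C8 is bonded to the quaternary carbon C1, which also bears a cyano group and two methyl groups. One of these methyl groups is C4, and H4 is one of its three hydrogens. The two hydrogens that react therefore start on different atoms, H5 on oxygen and H4 on carbon. At the saddle point, H4, H5, O5, C8, C1 and C4 form a ring of six atoms. O5-H5, C4-H4 and C1-C8 break, and H4-H5 is the new bond, which gives dihydrogen, `[H][H]`. C8-O5 rises to a double bond, and C8 leaves as formaldehyde, `C=O`. C1-C4 rises to a double bond in methacrylonitrile, `[CH2:4]=[C:1](C)C#N`, where C4 is a methylene end and C1 bears the cyano group and one methyl group. Barriers from the minimum at the reactant end of the path, in electronic energy, in the gas phase, on geometries optimised at B3LYP-D3(BJ)/def2-SVP. -1.5 kcal/mol: by so much this step's barrier moves from B3LYP/def2-SVP, 82.4 kcal/mol, to B3LYP-D3(BJ)/def2-SVP, 80.9 kcal/mol. Of its class 42 steps are computed alike: for them that move has a median of -1.5 kcal/mol, and eight of ten lie between -1.9 kcal/mol and -1.1 kcal/mol: this step lies inside that span. What to allow for on a next step of this class computed alike: 0.4 kcal/mol around the barrier at B3LYP/def2-SVP with the class's median added, as in eight of ten or more of these steps. Left as it stands, this step's 82.4 kcal/mol at B3LYP/def2-SVP lies 1.5 kcal/mol from its barrier at B3LYP-D3(BJ)/def2-SVP; adding the median gives 80.9 kcal/mol and leaves 0.0 kcal/mol: within the allowance. The 42 steps counted include this step. On the same geometries the more reliable ωB97M-V/def2-TZVP gives this step a barrier of 92.0 kcal/mol.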